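The question is how high the barrier of `O[C:4](O)=[O:6].[NH2:2][NH2:5]>>O[CH:4](O)[OH:6].[H]/[N:2]=[N:5]\[H]` lies and what its transition state looks like.

A forecaster could see the structures, the bonds that change, the level and the medium; it could see no number of the calculation. Partner A is `[NH2:2][NH2:5]`, which bears N2, H2, N5 and H5, and partner B is `[O:6]=[C:4](O)O`, which bears C4 and O6. C4 carries two hydroxyl groups and a double bond to O6, and N2 and N5 are joined to each other. In the step H2 passes from N2 to O6 and H5 passes from N5 to C4. C4-H5 and O6-H2 form, N5-H5 and N2-H2 break, N5-N2 gains double-bond character and C4-O6 drops to a single bond. The six atoms C4, O6, H2, N2, N5 and H5 form a ring at the transition state.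

The forecaster reasoned that the carbonyl group would be costly to give up because its two hydroxyl groups would donate into it. It reasoned that the new double bond between the nitrogens would be weak against the two nitrogen-hydrogen bonds that break. The forecaster thought that C4 would be a poor acceptor of hydrogen and would have to pyramidalize before C4-H5 could form. It concluded that the step should run uphill and that its transition state should be late, with both hydrogens well on their way. The forecaster expected N2-H2 to be stretched and O6-H2 to be short at that point, and it guessed a value for each of them and one for the barrier.

The path runs in one stage, and its saddle point has a single imaginary frequency of 1557i cm-1. Unless something else is named, an energy here is an electronic energy at ωB97M-V/def2-TZVP on geometries from B3LYP-D3(BJ)/def2-SVP in the gas phase, and a barrier is counted from the complex of the two partners. In the calculation, on the geometries optimised at B3LYP-D3(BJ)/def2-SVP, the saddle point's and those of the minima on both sides, the barrier in electronic energy above the complex of the two partners in the gas phase comes to 73.0 kcal/mol at B3LYP-D3(BJ)/def2-SVP, 79.1 kcal/mol at M06-2X/def2-TZVP and 79.6 kcal/mol at ωB97M-V/def2-TZVP. The blind forecast of 50.0 kcal/mol for the barrier in electronic energy above the complex of the two partners at ωB97M-V/def2-TZVP//B3LYP-D3(BJ)/def2-SVP in the gas phase was 29.6 kcal/mol too low. Next comes a reaction energy in electronic energy between the minima at the two ends of the path at ωB97M-V/def2-TZVP//B3LYP-D3(BJ)/def2-SVP in the gas phase that comes to 42.4 kcal/mol.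

Now the geometry, starting with the hydrogen bound for oxygen. On the nitrogen side, the optimised structures have an N2-H2 distance of 1.03 Å at the reactant end of the path and an N2-H2 distance of 1.25 Å at the transition state. The forecast of 1.30 Å for N2-H2 was 0.05 Å too long, which counts as a hit. The oxygen side of the same transfer has an O6-H2 distance of 0.98 Å at the product end of the path and an O6-H2 distance of 1.21 Å at the transition state. The forecast of 1.18 Å for O6-H2 was 0.03 Å too short, which counts as a hit.

The other hydrogen comes next. Its nitrogen side has an N5-H5 distance of 1.02 Å at the reactant end of the path and an N5-H5 distance of 1.42 Å at the transition state, and its carbon side has a C4-H5 distance of 1.11 Å at the product end of the path and a C4-H5 distance of 1.27 Å at the transition state. Set side by side, N5-H5 at the transition state, 1.42 Å, is longer than N2-H2, 1.25 Å. Along the path N5-H5 and N2-H2 change together.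

How is the electron density shared out at this point? By bond order is meant the Wiberg bond order in the IAO basis, by charge the IAO charge, at B3LYP-D3(BJ)/def2-SVP. Between the frontier orbitals, the gap from the HOMO of partner A to the LUMO of partner B at B3LYP-D3(BJ)/def2-SVP, 7.3 eV, is smaller than the gap from the HOMO of partner B to the LUMO of partner A at B3LYP-D3(BJ)/def2-SVP, 9.6 eV. Across the ring, partner A has given up 0.31 e of charge at the transition state, and partner B has taken up 0.31 e of charge at the transition state. The carbon of the carbonyl group shows a charge of 0.67 e on C4 at the reactant end of the path and a charge of 0.51 e on C4 at the transition state, while the nitrogen that loses H5 shows a charge of -0.45 e on N5 at the reactant end of the path and a charge of -0.25 e on N5 at the transition state.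

The two bonds between heavy atoms of the ring stand at N5-N2 with a bond order of 1.49 and C4-O6 with a bond order of 1.24. For the transfer to oxygen, N2-H2 has made 52% of its change in bond order, and O6-H2 has made 53% of its change in bond order. For the transfer to carbon, N5-H5 has made 60% of its change in bond order, and C4-H5 has made 60% of its change in bond order. Over all four bonds, on average the four forming and breaking bonds stand at 57% of their change in bond order. As for the position of the saddle point on the path, the blind forecast that the transition state would be late does not hold: the transition state is central.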